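The structures as drawn already say which groups sit at the reacting atoms: `C[c:3]1[n:1][n:10][cH:9][n:5][n:7]1.CC/[CH:8]=[CH:2]/[N+](=O)[O-]>>CC[C@H:8]1[C@@:3]2(C)[N:1]=[N:10][C@H:9]([N:5]=[N:7]2)[C@@H:2]1[N+](=O)[O-]`. In the ring partner, `C[c:3]1[n:1][n:10][cH:9][n:5][n:7]1`, a methyl group stands on C3 and a hydrogen on C9. That ring has six members, four nitrogen atoms and two carbon atoms. C3 and C9 face each other across it, linked through N1 and N10 on one side and through N7 and N5 on the other. In the open-chain partner, `CC/[CH:8]=[CH:2]/[N+](=O)[O-]`, a double bond joins C8 and C2. C8 carries an ethyl group and a hydrogen, and C2 carries a nitro group and a hydrogen. The nitro group is drawn with a positive formal charge on its nitrogen and a negative formal charge on one oxygen, and these two charges cancel, so both partners are neutral overall.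

As drawn, from left to right, this step is a Diels-Alder reaction of an azine with an alkene.

The labels show how the two partners are joined. C3-C8 forms and C9-C2 forms, so the ring carbon with the methyl group is bonded to the alkene carbon with the ethyl group, and the ring carbon with the hydrogen is bonded to the alkene carbon with the nitro group. Two bonds form, and no bond breaks in the step as drawn. C8-C2 drops to a single bond. Around the ring, C3-N1, C3-N7, N10-C9 and N5-C9 each drop to a single bond, while N1-N10 and N7-N5 each rise to a double bond. The product, `CC[C@H:8]1[C@@:3]2(C)[N:1]=[N:10][C@H:9]([N:5]=[N:7]2)[C@@H:2]1[N+](=O)[O-]`, is a bridged bicycle with C3 and C9 as its bridgeheads. Three bridges of two atoms each connect them: N1 and N10, N7 and N5, and C8 and C2. All atoms of both partners are still present in it. In the product the methyl group on C3 stands next to the ethyl group on C8, and the nitro group on C2 stands next to the hydrogen on C9. C3, C9, C8 and C2 are all drawn as stereocentres. These drawings fix the connectivity at the two ends of the step; the path between those ends is the matter of the calculation.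

A bond's progress is the share made of its change in Wiberg bond order from end to end of the path; the energies, electronic, in the gas phase, at B3LYP-D3(BJ)/def2-SVP, count from the complex of the two partners. The step has a barrier of 20.2 kcal/mol and a reaction energy of -12.0 kcal/mol. The saddle point has C3-C8 at 2.18 Å (bond order 0.36) and C9-C2 at 2.07 Å (bond order 0.40). There the two forming bonds have come 41% of their way on the mean; in its class, 210 steps computed alike, the median is 42% and eight of ten lie between 39% and 44%: this step lies inside that span. Halved at the median of their reaction energies, -7.0 kcal/mol, these steps show a median of 41% at the saddle points of the more downhill half and of 43% in the other half: in this class the bonds have come less far at the saddle points of the more downhill steps; this step is of the more downhill half. Beside two other classes computed alike, from the most downhill on, each with its median reaction energy and the median of how far the bonds have come at its saddle points: 233 steps of the kind a 1,3-dipolar cycloaddition of a diazo compound to an alkyne: -44.0 kcal/mol, 27%; 299 steps of the kind a 1,3-dipolar cycloaddition of a sulfine (a thiocarbonyl oxide) to an alkene: -30.6 kcal/mol, 37%; this step's own class, 210 steps: -7.0 kcal/mol, 42%. On a next step of this step's class allow for 3 points to either side of the class's median: eight of ten or more of its steps lie within that; less far the more downhill that next step is. For steps of this kind the more reliable ωB97M-V/def2-TZVP puts the reaction energy about 6 kcal/mol lower than B3LYP-D3(BJ)/def2-SVP does, which would make it about -18 kcal/mol for this step. At ωB97M-V/def2-TZVP the median reaction energy for this step's class would be about -13 kcal/mol in place of -7.0 kcal/mol. At ωB97M-V/def2-TZVP the median reaction energy for the 1,3-dipolar cycloaddition of a sulfine to an alkene would be about -27 kcal/mol in place of -30.6 kcal/mol.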